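I start with the groups on the reacting atoms, as drawn in `C[N:2]=[N+:9]=[N-:7].Brc1ccc(C[C:4]#[CH:8])cc1>>C[n:2]1[n:9][n:7][c:4](Cc2ccc(Br)cc2)[cH:8]1`. N2 carries a methyl group. N9 is the middle nitrogen of the azide, and N7 is its terminal nitrogen. C8 is the end of the alkyne and carries a hydrogen. C4 is the inner alkyne carbon and carries a methylene group. Behind that methylene sits a benzene ring with a bromine on it. Two bonds form: N2-C8 and N7-C4. The product ring has five atoms, and the methyl group stays on N2.

The step drawn here, read from left to right, is a 1,3-dipolar cycloaddition of an azide to an alkyne.

What should I make of these groups? From them one would expect neither partner to be activated. The forecaster judged both partners close to the unsubstituted parent case. It judged additions of that kind sluggish. It expected the methylene to insulate the bromophenyl ring. The forecaster reasoned that the cost of distorting the linear azide would dominate the barrier. It thought the benzyl group might make a weak stabilizing contact with the azide at the saddle point. That contact should put the barrier slightly under the parent's. The forecaster reasoned that trading two pi bonds for two new ring bonds should release energy. It expected the new triazole ring to add to that release.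

Now I need an energy. Energies are given in electronic energy at ωB97M-V/def2-TZVP//B3LYP-D3(BJ)/def2-SVP in the gas phase and a barrier is counted from the separated molecules, unless something else is named. The calculation finds a 19.7 kcal/mol barrier above the separated molecules, in electronic energy at ωB97M-V/def2-TZVP//B3LYP-D3(BJ)/def2-SVP in the gas phase. The blind forecast of 24.5 kcal/mol for the barrier in electronic energy above the separated molecules at ωB97M-V/def2-TZVP//B3LYP-D3(BJ)/def2-SVP in the gas phase lies 4.8 kcal/mol over the calculated value.

Where does the count start? So far it starts at the separated molecules. The partners also form a complex at the reactant end of the path, and that minimum is a second starting point. Here the calculation has a 23.5 kcal/mol barrier above the complex of the two partners, in electronic energy at ωB97M-V/def2-TZVP//B3LYP-D3(BJ)/def2-SVP in the gas phase. I want the gap between the two zeros as well. Counted from the complex of the two partners the barrier in electronic energy at B3LYP-D3(BJ)/def2-SVP in the gas phase is 5.8 kcal/mol higher than counted from the separated molecules. The depth of the complex is no sharp number here: in a double-zeta basis close partners borrow each other's basis functions, and that lowers both the complex and the transition state by a few kcal/mol against the separated molecules.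

Next I keep the structures fixed and change only the method. Level after level on the same structures (the saddle point and the minima on both sides, from B3LYP-D3(BJ)/def2-SVP), the barrier in electronic energy above the separated molecules in the gas phase reads 13.6 kcal/mol at B3LYP-D3(BJ)/def2-SVP, 12.9 kcal/mol at B3LYP-D3(BJ)/6-31G(d), 16.9 kcal/mol at PBE0-D3(BJ)/def2-TZVP, 17.7 kcal/mol at ωB97X-D/def2-SVP and 19.7 kcal/mol at ωB97M-V/def2-TZVP. I take the shifts one at a time, each against the level of the geometry. Going from B3LYP-D3(BJ)/def2-SVP to B3LYP-D3(BJ)/6-31G(d)//B3LYP-D3(BJ)/def2-SVP, in electronic energy in the gas phase, moves the barrier, counted from the separated molecules, by 0.7 kcal/mol: the two values count as about the same. Then going from B3LYP-D3(BJ)/def2-SVP to PBE0-D3(BJ)/def2-TZVP//B3LYP-D3(BJ)/def2-SVP, in electronic energy in the gas phase, raises the barrier, counted from the separated molecules, by 3.3 kcal/mol. And going from B3LYP-D3(BJ)/def2-SVP to ωB97X-D/def2-SVP//B3LYP-D3(BJ)/def2-SVP, in electronic energy in the gas phase, raises the barrier, counted from the separated molecules, by 4.1 kcal/mol.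

That settles the climb, so I turn to where the step leads. The path has a reaction energy of -72.9 kcal/mol between the minima at the two ends of the path, in electronic energy at ωB97M-V/def2-TZVP//B3LYP-D3(BJ)/def2-SVP in the gas phase. It also has a reaction energy of -71.3 kcal/mol between the minima at the two ends of the path, in electronic energy at B3LYP-D3(BJ)/def2-SVP in the gas phase. The step has a reaction energy of -76.7 kcal/mol between the separate, relaxed molecules of the two sides, in electronic energy at ωB97M-V/def2-TZVP//B3LYP-D3(BJ)/def2-SVP in the gas phase. The blind forecast of -62.0 kcal/mol for the reaction energy in electronic energy between the separate, relaxed molecules of the two sides at ωB97M-V/def2-TZVP//B3LYP-D3(BJ)/def2-SVP in the gas phase lies 14.7 kcal/mol over the calculated value.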